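Which bonds have to be made and broken in `C[c:9]1[n:8][n:7][n:4](-c2cccc(-c3ccc(F)cc3)c2)[n:1]1>>C[C:9]#[N+:1][N-:4]c1cccc(-c2ccc(F)cc2)c1.[N:8]#[N:7]`? C9-N8 and N4-N7 break, and no pair of atoms on the right is bonded that was unbonded on the left.

As drawn, from left to right, this step is a loss of dinitrogen from a 2-substituted tetrazole to a nitrile imine.

What stands on the left? It is one molecule, built on a five-membered ring of one carbon and four nitrogens. The ring is drawn aromatic and carries no formal charge.

What are the two molecules on the right? One is dinitrogen, made of the ring atoms N7 and N8, with N7-N8 drawn as a triple bond. The other is the nitrile imine, an open chain of the remaining ring atoms C9, N1 and N4. In this chain C9-N1 is drawn as a triple bond, N1 has a formal positive charge, and N4 has a formal negative charge.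

What sits at the reacting atoms? C9 bears a methyl group. N4 bears a phenyl ring, and that ring has a second phenyl ring attached meta to N4. This outer ring has a fluorine para to the link between the two rings. N1, N7 and N8 bear no substituent.

The class is one in which one molecule becomes two; geometries, harmonic frequencies and energies are all computed at B3LYP-D3(BJ)/def2-SVP in the gas phase; the two reaction energies told here are taken between the separate, relaxed molecules of the two sides, as the product side's energy less the reactant side's; 298.15 K, every species an ideal gas at 1 atm.

In electronic energy the reaction energy is 21.6 kcal/mol, in free energy 4.6 kcal/mol: this step's correction comes to -17.0 kcal/mol.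

One molecule ends as two, so vibration has turned into free motion: the entropy term alone comes to -13.7 kcal/mol; the remaining -3.3 kcal/mol of the correction comes from zero-point energy and thermal enthalpy.

Whatever the class, over 8,144 computed steps in which one molecule becomes two, the largest with 24 non-hydrogen atoms, the middle one of the corrections is -15.1 kcal/mol; four in five stay between -17.1 kcal/mol and -13.3 kcal/mol; so a step of no known class is estimated by its electronic reaction energy less 15.1 kcal/mol, with 2.0 kcal/mol as the margin. The margin is too narrow for some kinds of splitting, though, which take off about 18 kcal/mol.

The 274 steps counted for this class have their median correction at -16.5 kcal/mol, and four in five of the corrections lie between -17.2 kcal/mol and -15.7 kcal/mol; this step lies inside that range.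

The finer rule puts the reaction energy in free energy of a further step of the class at its electronic reaction energy less 16.5 kcal/mol, margin 0.8 kcal/mol, that range's farthest reach from its median; it is the correction's spread that the margin measures: how accurate the reaction energy is at this level is another matter.

Worked on this step, the rule by the count of molecules gives 6.5 kcal/mol; computed: 4.6 kcal/mol; 1.9 kcal/mol apart, inside the count's margin of 2.0 kcal/mol.

The class's rule on this step: 21.6 kcal/mol less 16.5 kcal/mol gives 5.1 kcal/mol, 0.5 kcal/mol from the computed 4.6 kcal/mol, inside the class's margin of 0.8 kcal/mol; on this step the class's rule is the closer of the two.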